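Student: how high is the barrier when `CC1O[C:5](C)(O)[C:6]1(N)[OH:1]` opens to `CC(O)OC(C)C(N)=O`, and what does the transition state look like?

Let me start with what a forecaster thought who saw only the two structures and no number. The forecaster pictured a hydrogen that would have to bridge an oxygen and a carbon at an acute angle. It reasoned that a shift of this kind should be costly, and that the carbon-carbon bond would have to lengthen before the new bond to hydrogen could take hold. The forecaster thought that two things should make the climb cheaper. It argued that opening the small ring should weaken the carbon-carbon bond from the start. It also reasoned that both ends would be well stabilised, that C6 with its amino group would become an amide carbonyl, and that C5 with its hydroxyl group and the ring oxygen could tolerate the character that might develop there. Even so, the forecaster expected the barrier to stay high because the arrangement at the top would be tight. For the hydrogen, it guessed a place roughly midway and somewhat closer to O1 than to C5. As for the look of the transition state, the forecaster judged that it would be central.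

Now read the structures yourself. The reactant is a four-membered ring made of one oxygen and three carbons. C5 carries a methyl group and a hydroxyl group. C6 carries an amino group and the hydroxyl group made of O1 and H1. In the step C5-C6 breaks, O1-H1 breaks and C5-H1 forms, while C6-O1 rises to a double bond. The product is an open chain with an amide at one end. At the transition state the reacting atoms C5, C6, O1 and H1 form a ring of four atoms.

Begin with the geometry, bond by bond. The ring bond starts from a C5-C6 distance of 1.57 Å at the reactant end of the path, and the optimised saddle point has a C5-C6 distance of 2.43 Å at the transition state. The new bond to hydrogen comes next: the calculation finds a C5-H1 distance of 1.82 Å, against a C5-H1 distance of 1.10 Å at the product end of the path. The blind forecast of 1.40 Å for C5-H1 at the transition state was 0.42 Å too short. The hydroxyl bond begins with an O1-H1 distance of 0.96 Å at the reactant end of the path, and at the top of the path the structure shows an O1-H1 distance of 1.03 Å at the transition state. On this second length, the forecast of 1.20 Å for O1-H1 was 0.17 Å too long.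

Lengths tell where the atoms are; bond orders tell how much of each bond is there. A word on terms: by bond order is meant the Wiberg bond order in the IAO basis, by charge the IAO charge, at B3LYP-D3(BJ)/def2-SVP. For the ring bond, C5-C6 has made 78% of its change in bond order at the transition state. For the two bonds to hydrogen, O1-H1 has made 28% of its change in bond order, and C5-H1 has made 20% of its change in bond order. Set side by side, the bond order of O1-H1 at the transition state, 0.62, is larger than that of C5-C6, 0.20. The carbonyl in the making has a bond order of 1.20 for C6-O1 at the transition state. C5 is the atom to watch for charge: it goes from C5 with a charge of 0.36 e at the reactant end of the path to C5 with a charge of 0.03 e at the transition state. Over the whole set, on average the three forming and breaking bonds stand at 42% of their change in bond order. Where does that put the saddle point along the path? The blind forecast that the transition state would be central holds: the transition state is central.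

That leaves your question about the height. The convention comes before any energy: barriers are counted from the minimum at the reactant end of the path; unless something else is named they are given in electronic energy, in the gas phase, at ωB97M-V/def2-TZVP//B3LYP-D3(BJ)/def2-SVP. The step as a whole has a reaction energy of -19.4 kcal/mol in electronic energy between the minima at the two ends of the path at ωB97M-V/def2-TZVP//B3LYP-D3(BJ)/def2-SVP in the gas phase. For the climb itself the computed result is a barrier of 60.1 kcal/mol in electronic energy above the minimum at the reactant end of the path at ωB97M-V/def2-TZVP//B3LYP-D3(BJ)/def2-SVP in the gas phase. The blind forecast of 45.0 kcal/mol for the barrier in electronic energy above the minimum at the reactant end of the path at ωB97M-V/def2-TZVP//B3LYP-D3(BJ)/def2-SVP in the gas phase was 15.1 kcal/mol too low.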